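Let us start at the board with `C/[C:6]([CH:2]=[O:3])=[C:4](\N)O` and read what hangs on the reacting atoms. C6 carries a methyl group and the aldehyde carbon C2, whose oxygen is O3. C6 is drawn with a double bond to C4, and C4 bears an amino group and a hydroxyl group. The chain O3, C2, C6, C4 runs double, single, double.

Now the product, `C[C:6]1=[CH:2][O:3][C@:4]1(N)O`. O3 is joined to C4, so a ring has closed. C4-O3 forms. C4-C6 drops to a single bond, C6-C2 rises to a double bond, and C2-O3 drops to a single bond. C4 ends with four single bonds: to O3, to C6, to the amino nitrogen and to the hydroxyl oxygen. At the saddle point the reacting atoms form a ring of four atoms.

We have a saddle point and the minima on both sides of it, all optimised at B3LYP-D3(BJ)/def2-SVP; every other level we bring in is a single point on those geometries. What do we want to know? How high is the climb from the open chain to the saddle point? And how much does that number move when we change the level and leave the geometries alone?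

Before any energy goes on the board, the convention: the level is B3LYP-D3(BJ)/def2-SVP in the gas phase and the energies are given in electronic energy, unless something else is named; a barrier is counted from the minimum at the reactant end of the path.

We take the shifts one level at a time, beginning with the same name minus its dispersion term. The calculation gives that going from B3LYP-D3(BJ)/def2-SVP to B3LYP/def2-SVP//B3LYP-D3(BJ)/def2-SVP, in electronic energy in the gas phase, moves the barrier, counted from the minimum at the reactant end of the path, by 0.5 kcal/mol, which counts as about the same. Next we change both the name in front and the basis set behind it, and the calculation gives that going from B3LYP-D3(BJ)/def2-SVP to M06-2X/def2-TZVP//B3LYP-D3(BJ)/def2-SVP, in electronic energy in the gas phase, lowers the barrier, counted from the minimum at the reactant end of the path, by 3.1 kcal/mol. For the remaining level, the calculation gives that going from B3LYP-D3(BJ)/def2-SVP to ωB97M-V/def2-TZVP//B3LYP-D3(BJ)/def2-SVP, in electronic energy in the gas phase, lowers the barrier, counted from the minimum at the reactant end of the path, by 5.4 kcal/mol.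

Now the barriers themselves, in the same order. By the calculation, the barrier in electronic energy above the minimum at the reactant end of the path in the gas phase, always with the saddle point and the minima on both sides as optimised at B3LYP-D3(BJ)/def2-SVP, comes to 49.3 kcal/mol at B3LYP-D3(BJ)/def2-SVP, 48.7 kcal/mol at B3LYP/def2-SVP, 46.1 kcal/mol at M06-2X/def2-TZVP and 43.8 kcal/mol at ωB97M-V/def2-TZVP.

What about the far end of the path, the closed ring against the open chain? At the geometry's own level the calculation gives a reaction energy in electronic energy between the minima at the two ends of the path at B3LYP-D3(BJ)/def2-SVP in the gas phase that comes to 47.2 kcal/mol. Beside it we write a reaction energy in electronic energy between the minima at the two ends of the path at B3LYP/def2-SVP//B3LYP-D3(BJ)/def2-SVP in the gas phase that comes to 46.4 kcal/mol. Then the calculation gives a reaction energy in electronic energy between the minima at the two ends of the path at M06-2X/def2-TZVP//B3LYP-D3(BJ)/def2-SVP in the gas phase that comes to 39.8 kcal/mol. The final entry from the calculation is a reaction energy in electronic energy between the minima at the two ends of the path at ωB97M-V/def2-TZVP//B3LYP-D3(BJ)/def2-SVP in the gas phase that comes to 38.8 kcal/mol.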